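`C[O:7][CH:8](C)[CH2:9][C:6]#N`

Both reactants carry the same chain: a methoxy oxygen O7 bonded to C8, C8 bonded to the methylene carbon C9, and C9 bonded to the nitrile carbon C6. In `C[O:7][CH:8](C)[CH2:9][C:6]#N` a methyl group stands on C8; in `C[O:7][CH2:8][CH2:9][C:6]#N` a hydrogen stands in its place. Nothing else differs. The varied group therefore sits directly on an atom that gives up a bond. Written out for the methyl member, the step is `C[O:7][CH:8](C)[CH2:9][C:6]#N>>C[CH:8]=[CH2:9].C[O:7][C:6]#N`. C8-O7 breaks, C9-C6 breaks, O7-C6 forms, and C8-C9 rises to a double bond. The four reacting atoms form a ring of four at the saddle point, and the products are an alkene, `C=CC` or `C=C`, and `COC#N`.

From the structures alone, the forecaster reasoned that the departing oxygen would draw electrons toward the nitrile carbon and that C8 would be left with positive character. A methyl group on that carbon was expected to donate into it and to stabilise the transition state. The forecaster thought the same group would weaken the carbon-oxygen bond in the reactant. It reasoned further that the emerging alkene would gain from its extra alkyl group at the saddle point. All three effects should act in one direction, so the forecaster expected the methyl member to have an advantage in the barrier by a clear margin.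

A word on conventions comes before the energies: what follows is electronic energy at B3LYP-D3/TZVP in the gas phase wherever nothing else is named, with each barrier counted from the reactant as the data set optimised it on its own. The energies are the RGD1 data set's own, at B3LYP-D3/TZVP; the set assigned each saddle point to its reaction with a trained classifier and reports no path followed from any of them at a DFT level; bond orders and charges are ours, at B3LYP-D3(BJ)/def2-SVP on the data set's geometries. On the two barriers: the blind forecast that the methyl member would have the lower barrier holds: the barrier in electronic energy at B3LYP-D3/TZVP in the gas phase (above the reactant as the data set optimised it on its own) for the hydrogen member, 76.7 kcal/mol, is higher than that for the methyl member, 73.1 kcal/mol. For the difference, the calculation gives that the barrier in electronic energy at B3LYP-D3/TZVP in the gas phase (above the reactant as the data set optimised it on its own) of the methyl member lies 3.6 kcal/mol below that of the hydrogen member. On the size of that gap: the blind forecast of 4.0 kcal/mol for the gap by which the methyl member would lie below the other, both barriers taken in electronic energy at B3LYP-D3/TZVP in the gas phase (above the reactant as the data set optimised it on its own), came out 0.4 kcal/mol too large, which counts as a hit.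

The two saddle points can now be set side by side; by bond order is meant the Wiberg bond order in the IAO basis, by charge the IAO charge, at B3LYP-D3(BJ)/def2-SVP on the data set's geometries. The methyl group stands on C8. The bond to ask about next is C8-O7. In the calculation, C8-O7 is further along than C9-C6 at the transition state of the methyl member, and C8-O7 is further along than C9-C6 at the transition state of the hydrogen member. For the new bond to the nitrile carbon, at the transition state of the methyl member, C9-C6 is less advanced than O7-C6, and at the transition state of the hydrogen member, C9-C6 is less advanced than O7-C6. Within the methyl member, at the transition state of the methyl member, O7-C6 and C8-O7 are about equally far along. On position, the transition state is central in both members.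

The charges at the substituted carbon and its oxygen come next. The calculation finds that the charge on C8 at the transition state of the hydrogen member, -0.10 e, is more negative than that at the transition state of the methyl member, 0.07 e. The oxygen carries a charge of -0.34 e on O7 at the transition state of the methyl member and a charge of -0.32 e on O7 at the transition state of the hydrogen member. For the remaining descriptors, the two members are about the same in the mean share of their change in bond order that the three forming and breaking bonds have made, the charge on C6, the charge on C9 and the synchronicity, all at the transition state. As to the two product sides, the reaction energy in electronic energy at B3LYP-D3/TZVP in the gas phase (between the molecules of the two sides, each as the data set optimised it on its own) for the hydrogen member, 32.0 kcal/mol, and that for the methyl member, 31.8 kcal/mol, are about the same.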